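Student: How high is the barrier for swapping the two hydroxyl groups in this amino diol, and what does the saddle point look like?

Tutor: Let us begin with what a forecaster could see before any calculation, and what it could not see. It had the reactant `N[C@@H:5]([OH:2])[CH2:9][OH:1]`, the product `N[C@H:5]([OH:1])[CH2:9][OH:2]` and the list of the four bonds that change. It had none of the calculated lengths, bond orders or energies. As drawn, C5 carries the amino group and the hydroxyl oxygen O2, and its neighbour C9 is a methylene carbon with the hydroxyl oxygen O1. Between reactant and product C5-O2 breaks and C9-O1 breaks. In exchange C5-O1 forms and C9-O2 forms. The four reacting atoms, two carbons and two oxygens, make a ring of four atoms at the transition state.

From these drawings the forecaster reasoned that two identical hydroxyl groups merely trade places. It expected the product to be the mirror image of the reactant and to lie at the same energy. The forecaster concluded that the transition state should therefore be central. It pictured both oxygens bridging the two carbons in a symmetric arrangement, so that C5-O1 and C5-O2 would be equally long. For the barrier, the forecaster argued that two strong carbon-oxygen bonds would have to be given up while the two new ones were only partly made. It thought that the amino group on C5 and the lone pairs of the oxygens could ease this cost somewhat, but it expected no group to remove it. The barrier should then be very high, in the forecaster's view.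

The RGD1 data set reports no path followed from this saddle point at a DFT level; it assigned the saddle point to this reaction with a trained classifier. The saddle point and the energies are the set's: electronic energies at B3LYP-D3/TZVP in the gas phase, each side as the set optimised it. Ours, at B3LYP-D3(BJ)/def2-SVP on the set's geometries, are the bond orders (Wiberg, IAO basis) and the IAO charges.

Take the geometry of the four-membered ring before the energies. At C5, the carbon with the amino group, the optimised structure has C5-O1 at 2.16 Å at the transition state. On this forming bond: the forecast of 2.00 Å for C5-O1 came out 0.16 Å too short. Its breaking partner at the same carbon appears with C5-O2 at 2.16 Å. The forecast of 2.00 Å for C5-O2 came out 0.16 Å too short. The methylene carbon holds its two oxygens differently, with C9-O2 at 1.91 Å and C9-O1 at 1.91 Å. Setting the two carbons side by side, C5-O2 at the transition state, 2.16 Å, is longer than C9-O1, 1.91 Å. The bond orders tell the same thing in their own units: the bond order of C5-O1 at the transition state, 0.21, is smaller than that of C9-O2, 0.43.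

Next you may ask how far each bond has come in this one picture. For the two bonds at C5, C5-O1 has made 19% of its change in bond order at the transition state, and C5-O2 has made 80% of its change in bond order. For the two at C9, C9-O2 has made 44% of its change in bond order, and C9-O1 has made 57% of its change in bond order. Within the pair at C5, at the transition state, C5-O1 is less advanced than C5-O2. Over the whole ring, on average the four forming and breaking bonds stand at 50% of their change in bond order at the transition state. As to where the saddle point stands between the two sides, the blind forecast that the transition state would be central holds: the saddle point is central.

Now the energies. Comparing product and reactant, the calculation gives a reaction energy of 0.0 kcal/mol. For the way back it has a reverse barrier of 70.2 kcal/mol above the product. In the forward direction, which is what you asked about, the saddle point stands for a 70.2 kcal/mol barrier above the reactant. Regarding that height, the blind forecast of 55.0 kcal/mol for the barrier came out 15.2 kcal/mol too low.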